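What bonds change in the step `CC[C:5](=[C:2]=[O:9])[C:3](C)=[O:1].C[CH:10]=[O:8]>>CC[C:5]1=[C:3](C)[O:1][C@@H:10](C)[O:8][C:2]1=[O:9]`, what barrier does the calculation give for it, and what may be allowed for on a next step of its class? The step drawn here, read from left to right, is a [4+2] cycloaddition of an alpha-oxoketene with a carbonyl compound to a 1,3-dioxin-4-one. The bonds O1-C10 and C2-O8 have to be made, and no bond of the reactants breaks outright: O1-C3, C5-C2 and C10-O8 each drop to a single bond, and C3-C5 rises to a double bond. In the alpha-oxoketene `CC[C:5](=[C:2]=[O:9])[C:3](C)=[O:1]`, C5 bears an ethyl group and is bonded to the ketene carbon C2, which carries O9, and to the acetyl carbon C3, which carries a methyl group and the carbonyl oxygen O1. The carbonyl compound `C[CH:10]=[O:8]` is acetaldehyde, whose C10 bears a methyl group and a hydrogen. The product `CC[C:5]1=[C:3](C)[O:1][C@@H:10](C)[O:8][C:2]1=[O:9]` has a new ring of six atoms. In it C10 is a stereocentre bearing O1, O8, its methyl group and its hydrogen, and C2 now bears O8 beside O9.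

Geometries from B3LYP-D3(BJ)/def2-SVP; on them electronic energies in the gas phase, barriers from the separated molecules. At B3LYP-D3(BJ)/def2-SVP this step's barrier is 2.1 kcal/mol, at B3LYP-D3(BJ)/def2-TZVP 6.1 kcal/mol: a move by +4.0 kcal/mol. For that change the class's median is +4.2 kcal/mol over 86 steps computed alike; eight of ten lie between +3.4 kcal/mol and +5.4 kcal/mol; this step lies inside that span. The barrier at B3LYP-D3(BJ)/def2-TZVP of a next step computed alike is estimated by its barrier at B3LYP-D3(BJ)/def2-SVP with the class's median added, give or take 1.2 kcal/mol: of the steps counted, eight of ten or more bear that out. With nothing added this step's barrier at B3LYP-D3(BJ)/def2-SVP lies 4.0 kcal/mol from the one at B3LYP-D3(BJ)/def2-TZVP; the class's median brings it to 6.3 kcal/mol, which is 0.2 kcal/mol off: within the allowance. This step is itself among the 86 steps counted.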